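`C/[CH:2]=[CH:4]\O.C[C:7](N)=[C:9](C)[CH3:5]`

A ring of six atoms at the transition state, C7, C9, C5, H5, C4 and C2, carries every bond change in `C/[CH:2]=[CH:4]\O.C[C:7](N)=[C:9](C)[CH3:5]>>C[C:7](N)([C:9](C)=[CH2:5])[CH:2](C)[CH2:4]O`. As someone who makes molecules, I read the two sides of the arrow against each other.

On the left, `C/[CH:2]=[CH:4]\O` has its double bond between C2, which holds a methyl group, and C4, which holds the hydroxyl group. Its partner `C[C:9]([CH3:5])=[C:7](C)N` has its double bond between C7, which holds the amino group and a methyl group, and C9, which holds a methyl group and the carbon C5. On the right, C7 is joined to C2, and H5 has moved from C5 to C4. Two bonds form, C7-C2 and H5-C4, and one breaks, C5-H5. C5-C9 rises to a double bond, while C7-C9 and C4-C2 each drop to a single bond.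

The saddle point and the minima on both sides were optimised at B3LYP-D3(BJ)/def2-SVP, and every other level here is a single point on those geometries. How high is the barrier at the level of the optimisation? What do the other levels give on those structures? And how large is each shift?

Unless something else is named, an energy here is an electronic energy at B3LYP-D3(BJ)/def2-SVP in the gas phase, and a barrier is counted from the separated molecules. For this step, the calculation gives a 37.3 kcal/mol barrier in electronic energy above the separated molecules at B3LYP-D3(BJ)/def2-SVP in the gas phase. The single point that leaves off the dispersion term shows a 47.3 kcal/mol barrier in electronic energy above the separated molecules at B3LYP/def2-SVP//B3LYP-D3(BJ)/def2-SVP in the gas phase. A different functional with a different basis set gives a 45.2 kcal/mol barrier in electronic energy above the separated molecules at ωB97M-V/def2-TZVP//B3LYP-D3(BJ)/def2-SVP in the gas phase.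

Now the shifts against the level of the optimisation, in the same order. At B3LYP-D3(BJ)/def2-SVP, in electronic energy, the D3(BJ) dispersion term lowers the barrier, counted from the separated molecules, by 10.0 kcal/mol. For the remaining single point, in electronic energy in the gas phase, the change from B3LYP-D3(BJ)/def2-SVP to ωB97M-V/def2-TZVP//B3LYP-D3(BJ)/def2-SVP raises the barrier, counted from the separated molecules, by 7.9 kcal/mol.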